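Which bonds change in the step `[H]/N=[C:4](\[CH:7]=[N:6]\N)[C:8](C)(N)[CH3:1]>>C[C:8](N)=[CH2:1].N=[C:4]=[CH:7][NH:6]N`, and how far does its barrier depend on the kind of calculation? The reactant `[H]/N=[C:4](\[CH:7]=[N:6]\N)[C:8](C)(N)[CH3:1]` is a single open-chain molecule. C8 carries no hydrogen: it bears an amino group and two methyl groups, and one of these methyl groups, C1, holds the hydrogen H1. The fourth bond of C8 goes to C4, the carbon of an imine whose nitrogen carries one hydrogen. The other neighbour of C4 is C7, which bears one hydrogen and is the carbon of a hydrazone: C7 is double-bonded to N6, and N6 carries an amino group and no hydrogen as drawn. What is called its class here: steps of two public data sets, computed anew, whose bonds form, break and change in order between the same elements and in the same pattern as this one's.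

The step splits this one molecule in two. The C1-H1 bond breaks and the N6-H1 bond forms, which takes H1 from the methyl carbon to the hydrazone nitrogen. The C8-C4 bond, the single bond between the two parts, breaks in the same step. At the saddle point the reacting atoms form a ring of six atoms: C1, H1, N6, C7, C4 and C8. One product is the enamine `C[C:8](N)=[CH2:1]`: C8-C1 rises to a double bond, and C8 keeps its amino group and its other methyl group. The second product is the ketenimine `N=[C:4]=[CH:7][NH:6]N`: C4-C7 rises to a double bond, which gives C4 two double bonds, one to C7 and one to the imine nitrogen. C7-N6 drops to a single bond, and N6 now bears the former H1 beside its amino group.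

The geometries come from B3LYP-D3(BJ)/def2-SVP; the barriers, electronic energies in the gas phase, count from the minimum at the reactant end of the path. This step's barrier is 64.7 kcal/mol at B3LYP/def2-SVP and 64.4 kcal/mol at B3LYP-D3(BJ)/def2-SVP: it moves by -0.3 kcal/mol. Among the 41 steps of its class computed alike the median move is -0.8 kcal/mol; between -1.3 kcal/mol and -0.3 kcal/mol lie eight of ten: this step lies at the upper edge of that span. A next step of this class computed alike: its barrier at B3LYP/def2-SVP plus the class's median, give or take 0.5 kcal/mol, is what to expect at B3LYP-D3(BJ)/def2-SVP: it held in eight of ten or more of these steps. On this step itself 64.7 kcal/mol with the median added gives 63.9 kcal/mol, 0.5 kcal/mol from the 64.4 kcal/mol at B3LYP-D3(BJ)/def2-SVP: within that allowance; without the median added the miss is 0.3 kcal/mol; this step is one of the 41 steps counted. This step's barrier is better taken from ωB97M-V/def2-TZVP, which on the same geometries gives 71.8 kcal/mol.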